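Before any computed number, look at what is in the flask as drawn: `Clc1ccc([C:2]#[N+:3][S-:1])cc1.CC[C:5]#[CH:7]>>CC[c:5]1[s:1][n:3][c:2](-c2ccc(Cl)cc2)[cH:7]1`. On the left, C2 carries a benzene ring with a chlorine opposite the point of attachment, and C2 is joined by a triple bond to N3, which has a formal plus charge. N3 carries S1, which has a formal minus charge. The partner is a terminal alkyne: C5 bears an ethyl group, and C7 bears a hydrogen. Two bonds form, C2-C7 and S1-C5. The ethyl group therefore stays on the carbon that takes the sulfur, and the aryl ring stays on the carbon that takes the alkyne's hydrogen-bearing end. The drawn product contains a five-membered ring with sulfur and nitrogen side by side.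

As drawn, from left to right, this step is a 1,3-dipolar cycloaddition of a nitrile sulfide to an alkyne.

How high is the barrier to this step? And what happens to that figure when the kind of energy or the method changes?

For the figures that come next, the level is ωB97M-V/def2-TZVP//B3LYP-D3(BJ)/def2-SVP in the gas phase and the energies are given in electronic energy, unless something else is named; a barrier is counted from the separated molecules. On that footing, the step faces an 11.2 kcal/mol barrier in electronic energy above the separated molecules at ωB97M-V/def2-TZVP//B3LYP-D3(BJ)/def2-SVP in the gas phase.

Now go through the kinds of energy, one at a time. With the zero-point term in, the calculation has an 11.7 kcal/mol barrier in electronic energy with zero-point energy above the separated molecules at ωB97M-V/def2-TZVP//B3LYP-D3(BJ)/def2-SVP in the gas phase. Enthalpy brings an 11.5 kcal/mol barrier in enthalpy above the separated molecules at ωB97M-V/def2-TZVP//B3LYP-D3(BJ)/def2-SVP in the gas phase.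

The next quantity is the one that rate theory ties to the rate constant of a step at a stated temperature.

The harmonic treatment gives a 23.2 kcal/mol barrier in free energy (harmonic, 1 atm) above the separated molecules at ωB97M-V/def2-TZVP//B3LYP-D3(BJ)/def2-SVP in the gas phase. With the low modes handled after Grimme, the step shows a 24.1 kcal/mol barrier in free energy (low modes after Grimme, 1 atm) above the separated molecules at ωB97M-V/def2-TZVP//B3LYP-D3(BJ)/def2-SVP in the gas phase. Switching the standard state brings a 21.3 kcal/mol barrier in free energy (harmonic, 1 M) above the separated molecules at ωB97M-V/def2-TZVP//B3LYP-D3(BJ)/def2-SVP in the gas phase. The low-mode treatment on that same standard state has a 22.2 kcal/mol barrier in free energy (low modes after Grimme, 1 M) above the separated molecules at ωB97M-V/def2-TZVP//B3LYP-D3(BJ)/def2-SVP in the gas phase. The same moves can be traced on the method that made the geometries. There, going from electronic energy to free energy (harmonic, 1 atm) at B3LYP-D3(BJ)/def2-SVP in the gas phase raises the barrier, counted from the separated molecules, by 12.0 kcal/mol. Likewise, going from electronic energy to free energy (harmonic, 1 M) at B3LYP-D3(BJ)/def2-SVP in the gas phase raises the barrier, counted from the separated molecules, by 10.1 kcal/mol.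

What happens when the structures stay put and only the method changes? In the calculation, on the geometries optimised at B3LYP-D3(BJ)/def2-SVP, the saddle point's and those of the minima on both sides, the barrier in electronic energy above the separated molecules in the gas phase comes to 7.2 kcal/mol at B3LYP-D3(BJ)/def2-SVP, 9.5 kcal/mol at B3LYP-D3(BJ)/def2-TZVP, 6.7 kcal/mol at PBE0-D3(BJ)/def2-SVP, 13.2 kcal/mol at ωB97X-D/def2-TZVP and 11.2 kcal/mol at ωB97M-V/def2-TZVP.

Each method can also be set against the one that made the geometries. To begin with, in electronic energy in the gas phase, the change from B3LYP-D3(BJ)/def2-SVP to B3LYP-D3(BJ)/def2-TZVP//B3LYP-D3(BJ)/def2-SVP raises the barrier, counted from the separated molecules, by 2.3 kcal/mol. Next, in electronic energy in the gas phase, the change from B3LYP-D3(BJ)/def2-SVP to PBE0-D3(BJ)/def2-SVP//B3LYP-D3(BJ)/def2-SVP moves the barrier, counted from the separated molecules, by 0.5 kcal/mol, which counts as about the same. Finally, in electronic energy in the gas phase, the change from B3LYP-D3(BJ)/def2-SVP to ωB97X-D/def2-TZVP//B3LYP-D3(BJ)/def2-SVP raises the barrier, counted from the separated molecules, by 6.0 kcal/mol.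

Where does the step lead?

The step has a -81.2 kcal/mol reaction energy in electronic energy between the minima at the two ends of the path at ωB97M-V/def2-TZVP//B3LYP-D3(BJ)/def2-SVP in the gas phase.

The path shows a -73.6 kcal/mol reaction energy in electronic energy between the minima at the two ends of the path at B3LYP-D3(BJ)/def2-SVP in the gas phase.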